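`C[CH:2]=[C:1]=O.Fc1cc(F)cc([CH:4]=[O:9])c1>>C[C@H:2]1[C:1](=O)[O:9][C@H:4]1c1cc(F)cc(F)c1`

`C[CH:2]=[C:1]=O.COC(OC)[CH:4]=[O:9]>>COC(OC)[C@@H:4]1[C@H:2](C)[C:1](=O)[O:9]1`

Read from left to right, both reactions drawn here are of one class: each is a [2+2] cycloaddition of a ketene with a carbonyl compound to a beta-lactone.

The single change between the two structures is the group on C4, an atom that gains a bond in the cycloaddition. In the 3,5-difluorophenyl member this group is a benzene ring, joined to C4 through one ring carbon, with a fluorine atom on each of the two meta positions. In the dimethoxymethyl member it is a single carbon bearing one hydrogen and two methoxy groups. The ketene is the same in both reactions: its central carbon C1 is doubly bonded to C2 and to an oxygen atom, and C2 carries a methyl group and a hydrogen. Each partner is an aldehyde, with C4 doubly bonded to O9 and carrying one hydrogen beside the changed group. Two bonds form in both reactions, C2-C4 and C1-O9. C2-C1 drops to a single bond, and C4-O9 drops to a single bond. Each product holds a four-membered ring of three carbons and one oxygen. In that ring C1 is the carbonyl carbon, C2 keeps its methyl group, and C4 keeps the changed group.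

A barrier means, for both members, the height above the separated molecules; every barrier below is an electronic energy in the gas phase; which barrier is the lower is said only for gaps over 1.0 kcal/mol; both levels are asked on one set of geometries, optimised at B3LYP-D3(BJ)/def2-SVP. At B3LYP-D3(BJ)/def2-SVP the calculation gives 18.8 kcal/mol for the 3,5-difluorophenyl member and 19.4 kcal/mol for the dimethoxymethyl member: the two lie 0.6 kcal/mol apart, too close to call. At ωB97M-V/def2-TZVP one finds a barrier of 24.3 kcal/mol for the 3,5-difluorophenyl member and of 22.7 kcal/mol for the dimethoxymethyl member: the two lie 1.6 kcal/mol apart, and the dimethoxymethyl member has the lower barrier. With the change of level the 3,5-difluorophenyl member's barrier moves by +5.5 kcal/mol and the dimethoxymethyl member's by +3.3 kcal/mol; the gap, the dimethoxymethyl member's barrier less the 3,5-difluorophenyl member's, goes from +0.6 kcal/mol to -1.6 kcal/mol: a move of 2.2 kcal/mol. For the 461 pairs counted in this class, which 357 reactions make up, by size, the median move is 4.7 kcal/mol for a barrier and 0.7 kcal/mol for a gap, and eight gaps of ten move by 1.5 kcal/mol or less; 338 of the pairs have a gap that is called at B3LYP-D3(BJ)/def2-SVP: at ωB97M-V/def2-TZVP the order is kept in 306 of these, turned round in 4 and too close to call in 28; this pair is one of those counted. When a further pair of the class is taken up, the gap at ωB97M-V/def2-TZVP is estimated as the gap at B3LYP-D3(BJ)/def2-SVP, plus or minus 1.5 kcal/mol in eight cases of ten; a barrier by itself moves by 4.7 kcal/mol in the median, at least twice as far as a gap (0.7 kcal/mol); what is counted is how the change of level carries through a pair, not the error of either level. The gap of this pair moves by 2.2 kcal/mol, which lies beyond the 1.5 kcal/mol of eight in ten; and an order that cannot be called at B3LYP-D3(BJ)/def2-SVP is called at ωB97M-V/def2-TZVP: the lower barrier is the dimethoxymethyl member's.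

How often such an estimate holds was counted on some computed cases of the class; for further cases it may hold less often.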